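`Cl/[CH:5]=[CH:3]/[CH:7]=[CH2:1].COc1ccccc1[CH:9]=[O:2]`

We start with the ring of six reacting atoms at the saddle point, C5, C3, C7, C1, O2 and C9, and we write the step on the board: `Cl/[CH:5]=[CH:3]/[CH:7]=[CH2:1].COc1ccccc1[CH:9]=[O:2]>>COc1ccccc1[C@@H:9]1[C@H:5](Cl)[CH:3]=[CH:7][CH2:1][O:2]1`. As drawn, from left to right, this step is a hetero-Diels-Alder reaction of a diene with a heterodienophile.

Let us read the left side slowly. The chlorine stands on C5, at one end of the chain of four carbons, and C1 is the methylene end. The aldehyde carbon C9 carries the aromatic ring with its methoxy group, and O2 is the aldehyde oxygen. Now we read across the arrow. C5-C9 forms and C1-O2 forms, two new bonds. C3-C7 rises to a double bond. C5-C3 drops to a single bond, C7-C1 drops to a single bond, and C9-O2 drops to a single bond. On the right stands a six-membered ring holding O2, with the chlorine on C5, next to C9. The saddle point between the two sides is endo.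

The calculation optimises that saddle point and the minima on both sides at B3LYP-D3(BJ)/def2-SVP. Two other levels then enter as single points on those structures. What does each of these two levels do to the barrier? And how high is the barrier at each level?

For the board, the setting, unless another is named: electronic energy, B3LYP-D3(BJ)/def2-SVP, the gas phase, with a barrier measured from the separated molecules.

We take the shifts ahead of the barriers themselves. Going from B3LYP-D3(BJ)/def2-SVP to B3LYP/6-31G(d)//B3LYP-D3(BJ)/def2-SVP, in electronic energy in the gas phase, raises the barrier, counted from the separated molecules, by 12.2 kcal/mol. Next on our list, going from B3LYP-D3(BJ)/def2-SVP to ωB97X-D/def2-SVP//B3LYP-D3(BJ)/def2-SVP, in electronic energy in the gas phase, raises the barrier, counted from the separated molecules, by 4.4 kcal/mol.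

Now the barriers, with the geometry's own level at the head of the column. We write down a barrier that comes to 20.1 kcal/mol above the separated molecules, in electronic energy at B3LYP-D3(BJ)/def2-SVP in the gas phase. Beneath it goes a barrier that comes to 32.3 kcal/mol above the separated molecules, in electronic energy at B3LYP/6-31G(d)//B3LYP-D3(BJ)/def2-SVP in the gas phase. The column closes with a barrier that comes to 24.5 kcal/mol above the separated molecules, in electronic energy at ωB97X-D/def2-SVP//B3LYP-D3(BJ)/def2-SVP in the gas phase.

There remains the far end of the path, and we draw a second column for it, in the same order. At its head we write a reaction energy of -23.2 kcal/mol between the separate, relaxed molecules of the two sides, in electronic energy at B3LYP-D3(BJ)/def2-SVP in the gas phase. Beneath it goes a reaction energy of -13.9 kcal/mol between the separate, relaxed molecules of the two sides, in electronic energy at B3LYP/6-31G(d)//B3LYP-D3(BJ)/def2-SVP in the gas phase. The last entry is a reaction energy of -28.3 kcal/mol between the separate, relaxed molecules of the two sides, in electronic energy at ωB97X-D/def2-SVP//B3LYP-D3(BJ)/def2-SVP in the gas phase.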